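The bonds to be made in `COC(=O)[C:5](C)=[N+:9]=[N-:2].N#C[C:6]#[CH:8]>>COC(=O)[C@:5]1(C)[N:9]=[N:2][CH:8]=[C:6]1C#N` are C5-C6 and N2-C8, and the bonds that give up bond order as drawn are C5-N9 and C6-C8. The step drawn here, read from left to right, is a 1,3-dipolar cycloaddition of a diazo compound to an alkyne.

The diazo compound `COC(=O)[C:5](C)=[N+:9]=[N-:2]` brings a chain of three reacting atoms, C5, N9 and N2. C5 is double-bonded to N9, N9 is double-bonded to N2, and the formal charges stand as plus on the central nitrogen N9 and minus on the terminal nitrogen N2. C5 has two neighbours besides N9: the carbon of a methyl group and the carbonyl carbon of a methyl ester group. Both groups therefore sit directly on a reacting atom, and the carbonyl group stands next to C5.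

The alkyne `[CH:8]#[C:6]C#N` brings two reacting atoms, C6 and C8, joined by a triple bond. C6 bears a cyano group, attached through its carbon, and C8 bears one hydrogen.

The drawn connectivity pairs these ends in one particular way. C5-C6 forms between the carbon that carries the methyl and ester groups and the carbon that carries the cyano group. N2-C8 forms between the terminal nitrogen and the alkyne carbon that carries the hydrogen, and this closes the ring. None of the drawn bonds breaks. C5-N9 drops to a single bond, and C6-C8 drops from a triple to a double bond. N9-N2 is drawn double on both sides of the arrow, while the formal charges on N9 and N2 are absent from the product.

The product `COC(=O)[C@:5]1(C)[N:9]=[N:2][CH:8]=[C:6]1C#N` is a five-membered ring that runs C5, N9, N2, C8, C6 and back to C5. C5 now has four neighbours: N9, C6, the methyl carbon and the ester carbon, and it is drawn as a stereocentre. The methyl and ester groups stay on C5, the cyano group stays on C6, and the hydrogen stays on C8. The ring therefore holds two double bonds, N9-N2 and C6-C8, and C5 stands between N9 and C6.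

Energies are electronic, at B3LYP-D3(BJ)/def2-SVP in the gas phase, counted from the complex of the two partners; how far a bond has come means the share made of its change in Wiberg bond order between the path's two ends. 17.1 kcal/mol is the barrier, -38.3 kcal/mol the reaction energy. The saddle point has C5-C6 at 2.31 Å (bond order 0.26) and N2-C8 at 2.12 Å (bond order 0.35). On the mean the two forming bonds have come 28% of their way at the saddle point; the 233 steps of its class computed alike show a median of 27%, eight of ten between 23% and 30%: this step lies inside that span. Halved at the median of their reaction energies, -44.0 kcal/mol, these steps show a median of 25% at the saddle points of the more downhill half and of 28% in the other half: in this class the bonds have come less far at the saddle points of the more downhill steps; this step is of the less downhill half. Its class beside two others computed alike, in the order of their median reaction energies; each gives that median and the median of how far the bonds have come at the saddle points: this step's class, 233 steps: -44.0 kcal/mol, 27%; a [3,3]-sigmatropic rearrangement of an allylic cyanate or thiocyanate to an isocyanate or isothiocyanate, 162 steps: -29.8 kcal/mol, 38%; a Nazarov cyclisation, 34 steps: -2.8 kcal/mol, 45%. A next step of this step's class has 4 points to allow for around the class's median: eight of ten or more of its steps keep within that; less far the more downhill that next step is.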